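Which of its two carbon bridges does the oxygen-bridged bicycle `N#C[C:6]1=[C:7](c2cccc(F)c2)[C@@H:2]2O[C@H:4]1[CH:9]=[CH:5]2` give up, and what barrier does each departure have?

Both paths start from this one structure. C2 and C4 are the bridgeheads, and they are joined in three ways: through the oxygen atom, through C5 and C9, and through C7 and C6. C6 carries the cyano group, C7 carries the fluorophenyl group, and C5 and C9 carry only hydrogen. Each path breaks two carbon-carbon bonds at the bridgeheads, and each ends with a furan ring and a carbon-carbon triple bond. What differs is which bridge leaves and which stays in the ring.

One path is drawn as `N#C[C:6]1=[C:7](c2cccc(F)c2)[C@@H:2]2O[C@H:4]1[CH:9]=[CH:5]2>>N#C[C:6]#[C:7]c1cccc(F)c1.o1[cH:2][cH:5][cH:9][cH:4]1`. Here C2-C7 and C4-C6 break. The substituted bridge leaves as the alkyne `N#C[C:6]#[C:7]c1cccc(F)c1`, with C6-C7 rising to a triple bond. C2, C5, C9, C4 and the oxygen stay behind as plain furan, `[cH:9]1[cH:5][cH:2]o[cH:4]1`: C2-C5 and C4-C9 rise to double bonds, and C5-C9 drops to a single bond. Call this the alkyne path.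

The other path is drawn as `N#C[C:6]1=[C:7](c2cccc(F)c2)[C@H:2]2O[C@@H:4]1[CH:9]=[CH:5]2>>N#C[c:6]1[c:7](-c2cccc(F)c2)[cH:2]o[cH:4]1.[CH:5]#[CH:9]`. This drawing shows the mirror image of the reactant above, but either enantiomer can take either path. Here C2-C5 and C4-C9 break. The bare bridge leaves as acetylene, `[CH:5]#[CH:9]`, with C5-C9 rising to a triple bond. The substituents stay on the ring of the furan `N#C[c:6]1[cH:4]o[cH:2][c:7]1-c1cccc(F)c1`: C2-C7 and C4-C6 rise to double bonds, and C6-C7 drops to a single bond. Call this the acetylene path.

Three questions are open. How far have the breaking bonds come at each transition state? How high is each barrier? And what separates the two transition states?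

To gauge the breaking bonds, the bond orders are of Wiberg's kind, in the IAO basis, at B3LYP-D3(BJ)/def2-SVP. Start with the alkyne path. Its transition state shows C2-C7 at 2.06 Å and C4-C6 at 2.27 Å at the transition state of the loss of more substituted bridge path. In the same structure, on average the two breaking bonds stand at 60% of their change in bond order.

Now the acetylene path. The optimised saddle point has C2-C5 at 2.18 Å and C4-C9 at 2.15 Å at the transition state of the loss of less substituted bridge path. There, on average the two breaking bonds stand at 61% of their change in bond order.

The energies come next. For these, barriers are counted from the reactant at its lowest located minimum; unless something else is named they are given in electronic energy, in the gas phase, at ωB97M-V/def2-TZVP//B3LYP-D3(BJ)/def2-SVP. How high are the two barriers from this common zero? From the loss of more substituted bridge path to the loss of less substituted bridge path the barrier in electronic energy above the reactant at its lowest located minimum at ωB97M-V/def2-TZVP//B3LYP-D3(BJ)/def2-SVP in the gas phase goes up by 3.5 kcal/mol, from 39.7 kcal/mol to 43.2 kcal/mol. For the verdict, the loss of more substituted bridge path is favoured over the loss of less substituted bridge path, of the paths computed.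

What sets the two transition states apart? Take the progress of the breaking bonds: the mean share of their change in bond order that the two breaking bonds have made at the transition state of the loss of more substituted bridge path, 60%, and that at the transition state of the loss of less substituted bridge path, 61%, are about the same. Next comes the balance between the two breaks of each path: the synchronicity at the transition state of the loss of less substituted bridge path, 0.98, is larger than that at the transition state of the loss of more substituted bridge path, 0.89. Within the acetylene path, at the transition state of the loss of less substituted bridge path, C2-C5 and C4-C9 are about equally far along. As for the position along the path, the transition state is late in both paths.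

What do the separated products show? In the calculation, the reaction energy in electronic energy between the separate, relaxed molecules of the two sides at ωB97M-V/def2-TZVP//B3LYP-D3(BJ)/def2-SVP in the gas phase on the loss of more substituted bridge path, 18.0 kcal/mol, is lower than that on the loss of less substituted bridge path, 19.2 kcal/mol.

How far does the gap hang on the method? The barrier in electronic energy above the reactant at its lowest located minimum at B3LYP-D3(BJ)/def2-SVP in the gas phase on the loss of more substituted bridge path, 32.9 kcal/mol, is lower than that on the loss of less substituted bridge path, 39.6 kcal/mol.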